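`CO[c:4]1o[cH:1][cH:3][cH:9]1.N#C/[CH:6]=[CH:7]/C#N>>CO[C@:4]12O[C@H:1]([CH:3]=[CH:9]1)[C@@H:7](C#N)[C@@H:6]2C#N`

Two bonds form in this step, C4-C6 and C1-C7, and they join a five-membered oxygen ring carrying a methoxy group to an alkene with a cyano group on each carbon. The product as drawn is a bicycle with an oxygen bridge and one ring double bond. Partner A is `CO[c:4]1[cH:9][cH:3][cH:1]o1`, which bears C1, C3, C4 and C9, and partner B is `N#C/[CH:6]=[CH:7]/C#N`, which bears C6 and C7. In the calculation the reactant end of the path is one complex in which the two partners lie side by side.

Bond by bond, the Wiberg order (IAO basis, at B3LYP-D3(BJ)/def2-SVP) at the reactant end of the path, then at the transition state, then at the product end: C4-C6 0.01, 0.30, 0.86; C1-C7 0.01, 0.52, 0.91; C9-C3 1.24, 1.61, 1.92; C4-C9 1.51, 1.20, 0.97; C3-C1 1.66, 1.23, 1.00; C6-C7 1.74, 1.27, 0.95.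

C1 is the ring carbon next to oxygen that carries a hydrogen, and C4 is the one that carries the methoxy group; of the bonds that form or break, C1-C7, which forms, has come furthest at the transition state, 56% of its change in bond order, and C4-C6, which forms, least, 34%. In the mode that belongs to the single imaginary frequency of 490i cm-1 at the transition state, C1-C7 has the largest share of the stretching of the two forming bonds: 73%. Both partners have to bend out of their resting shapes to reach the six-atom ring of reacting carbons, and to reach its shape at the transition state partner A needs 21.5 kcal/mol of electronic energy and partner B 16.8 kcal/mol at B3LYP-D3(BJ)/def2-SVP in the gas phase: the larger part of the distortion is partner A's. Against that cost the calculation sets an electronic interaction energy of -28.7 kcal/mol between the two distorted partners at the transition state at B3LYP-D3(BJ)/def2-SVP in the gas phase.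

Again reactant end, transition state, product end of the path: the labelled atoms' IAO charges, at B3LYP-D3(BJ)/def2-SVP, in e: C4 0.36, 0.41, 0.41; C9 -0.26, -0.17, -0.15; C3 -0.19, -0.16, -0.16; C1 -0.02, 0.06, 0.10; C6 -0.12, -0.25, -0.17; C7 -0.15, -0.16, -0.15.

C6 is the alkene carbon of partner B that bonds to the methoxy-bearing carbon C4, and it keeps its own cyano group throughout; among the labelled atoms C6 has become more negative by 0.13 e on the way to the transition state, more than any other. The Wiberg orders of an atom's own changing bonds, summed at the reactant end of the path, then at the transition state, then at the product end: C6 (C4-C6 and C6-C7): 1.75, 1.57, 1.81, with its lowest value at the transition state.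

For the whole cycloaddition of the furan ring and the dicyano alkene, the computed climb comes out as a barrier of 12.0 kcal/mol in electronic energy above the separated molecules at ωB97M-V/def2-TZVP//B3LYP-D3(BJ)/def2-SVP in the gas phase.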